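I start with what the forecaster could see. It had the drawn structures and the list of bonds that change. It had no number from the calculation: no energy, no length, no bond order. I read the same drawing.

The step as drawn is `CC[N:3](/[CH:1]=[N:4]/C(OC)OC)[C:8](C)=O>>CC/[N:3]=[CH:1]/[N:4](C(OC)OC)[C:8](C)=O`.

As drawn, from left to right, this step is a 1,3-shift of an acyl group between the two nitrogens of an amidine.

I go through the left side atom by atom. N3 carries the ethyl group and the acetyl group, whose carbon is C8. N3 is also bonded to C1, and C1 bears one hydrogen. C1 is double-bonded to N4. N4 carries the dimethoxymethyl group. Now the right side. The acetyl group sits on N4, and the double bond from C1 now goes to N3. So C8-N4 forms and C8-N3 breaks. N3-C1 rises to a double bond. C1-N4 drops to a single bond. That much is drawing, and I commit to it.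

Now I follow the forecaster. The forecaster pictured N4 attacking C8 as C8-N3 breaks. It reasoned that both nitrogens would share C8 during the shift of the double bond. That arrangement should cost energy. The forecaster thought the two oxygens of the dimethoxymethyl group would pull electron density away from N4. N4 should then be the poorer nucleophile, and that should add to the barrier. The barrier should still stay below a bond dissociation, since the new bond would begin to form before the old one would be gone.

Next, the shape. The forecaster judged that the acyl group would end up on the less donating nitrogen. That product should lie somewhat uphill, and that should push the transition state toward the product side. The forecaster expected C8-N4 to be a little shorter than C8-N3 at that point. The two distances should stay close, because the skeleton would be nearly symmetric. The forecaster concluded that the transition state should be central.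

That leaves me three things to settle: the two distances, the look of the transition state, and the barrier. I take the distances in turn.

The breaking bond comes up now. The calculation begins from a C8-N3 distance of 1.41 Å at the reactant end of the path. The saddle point has a C8-N3 distance of 1.80 Å at the transition state. The forecast of 1.92 Å for C8-N3 turned out 0.12 Å too long, which counts as a hit.

I turn to the forming bond. The optimised structure has a C8-N4 distance of 1.75 Å. The forecast of 1.86 Å for C8-N4 turned out 0.11 Å too long, which counts as a hit. The path closes on a C8-N4 distance of 1.42 Å at the product end of the path.

Distances tell me where the atoms stand. For the electrons I need bond orders. The charges are IAO charges and the bond orders are of Wiberg's kind, in the IAO basis, at B3LYP-D3(BJ)/def2-SVP. Around the acyl carbon the saddle point has a bond order of 0.56 for C8-N4 at the transition state and a bond order of 0.52 for C8-N3. Across the amidine I read a bond order of 1.51 for N3-C1 and a bond order of 1.40 for C1-N4. C8-N4 has covered 53% of the way to its product bond order. C8-N3 has covered 52% of the way to its product bond order. On average the two forming and breaking bonds stand at 53% of their change in bond order. The blind forecast that the transition state would be central holds: the transition state is central. At the transition state, C8-N4 and C8-N3 are about equally far along.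

I check the charges atom by atom, each beside its own start. For N3 I set -0.16 e on N3 at the reactant end of the path beside -0.24 e on N3 at the transition state. For N4 I set -0.34 e on N4 at the reactant end of the path beside -0.27 e on N4 at the transition state. For C8 I set 0.43 e on C8 at the reactant end of the path beside 0.46 e on C8 at the transition state.

One question is left: how high is the climb? Unless something else is named, barriers are counted from the reactant at its lowest located minimum and given in electronic energy, in the gas phase, at ωB97X-D/def2-SVP//B3LYP-D3(BJ)/def2-SVP. For this step the calculation gives a barrier of 39.9 kcal/mol above the reactant at its lowest located minimum, in electronic energy at ωB97X-D/def2-SVP//B3LYP-D3(BJ)/def2-SVP in the gas phase. The blind forecast of 29.0 kcal/mol for the barrier in electronic energy above the reactant at its lowest located minimum at ωB97X-D/def2-SVP//B3LYP-D3(BJ)/def2-SVP in the gas phase turned out 10.9 kcal/mol too low.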